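What has to happen to the bonds in `CC[C:4]1=[C:8](OC)[CH2:1][O:2][C:7](=O)[CH2:9]1>>CC[C:4]([C:8](OC)=[CH2:1])=[CH2:9].O=[C:7]=[O:2]`, and how high is the barrier for it?

Start with the bonds that go. C9-C7 breaks, and C1-O2 breaks. No bond forms between atoms that were apart, as drawn, and every other change is a change of order between atoms that stay joined. C9-C4 rises to a double bond. C8-C1 rises to a double bond. O2-C7 rises to a double bond. C4-C8 drops to a single bond.

Now look at where those atoms sit in the reactant, `CC[C:4]1=[C:8](OC)[CH2:1][O:2][C:7](=O)[CH2:9]1`. The ring has six atoms: C4, C8, C1, O2, C7 and C9 in that order around it, with C9 closing back onto C4. C4 and C8 share the one double bond of the ring. C4 carries the ethyl group, and C8 carries the methoxy group. C1 and C9 are the two methylene carbons of the ring: C1 links C8 to O2, and C9 links C7 to C4. C7 is the carbonyl carbon, and with O2 it makes up the ester group built into the ring. All six bonds of the ring change, and the ethyl, methoxy and carbonyl groups keep their bonds as drawn.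

Cut the ring at the two bonds named and it falls into two fragments. One holds four carbons in a row: C9, C4, C8 and C1. This is the diene `[CH2:9]=[C:4](CC)[C:8](=[CH2:1])OC`, with its double bonds running from C9 to C4 and from C8 to C1, the ethyl group on C4 and the methoxy group on C8. The other fragment is `O=[C:7]=[O:2]`, carbon dioxide, with C7 in the middle and a double bond to each oxygen. How high the barrier stands is a matter for the calculation.

Each number in a solvent rests on single points at the gas-phase geometries, in electronic energy at B3LYP-D3(BJ)/def2-SVP, and is set against the gas phase; the barrier is counted from the minimum at the reactant end of the path; up to 0.5 kcal/mol counts as about the same. The calculation finds a barrier of 36.4 kcal/mol in the gas phase. Acetonitrile lowers the barrier by 3.5 kcal/mol in the conductor-like model and lowers it by 3.0 kcal/mol in SMD. Toluene lowers the barrier by 1.8 kcal/mol in the conductor-like model and lowers it by 1.3 kcal/mol in SMD. In the conductor-like model the barrier comes out 1.7 kcal/mol lower in acetonitrile than in toluene. The charges are IAO charges. The labelled atoms are C1, O2, C4, C7, C8 and C9, the atoms of the ring as drawn, and at them C9-C7 and C1-O2 break, C9-C4, C8-C1 and O2-C7 each rise to a double bond, and C4-C8 drops to a single bond. At the transition state the labelled atoms bear 0.30 e more charge, signs aside, than at the reactant end of the path. In every 100 of the 2,962 steps computed alike whose labelled atoms bear over 0.10 e more charge, signs aside, at the transition state, acetonitrile in the conductor-like model lowers the barrier in 71, raises it in 9 and leaves it about the same in 20: this step belongs to the 71 with the lower barrier; in SMD acetonitrile lowers this step's barrier.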